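`O=[N+]([O-])c1ccc(-[n:3]2[n:2][n:7][c:9](-c3ccccc3)[n:8]2)cc1`

A phenyl ring with a nitro group para to the ring nitrogen sits on N3, and a plain phenyl group sits on C9. N2, N7 and N8 carry no substituent. The step as drawn is `O=[N+]([O-])c1ccc(-[n:3]2[n:2][n:7][c:9](-c3ccccc3)[n:8]2)cc1>>O=[N+]([O-])c1ccc([N-:3][N+:8]#[C:9]c2ccccc2)cc1.[N:2]#[N:7]`. As drawn, from left to right, this step is a loss of dinitrogen from a 2-substituted tetrazole to a nitrile imine.

What is the molecule on the left? It is a single molecule built around a five-membered ring of four nitrogens and one carbon, with an aryl group on each of two ring atoms. Going round the ring, N3 is bonded to N2, N2 to N7, N7 to C9, C9 to N8, and N8 back to N3. C9 is the one ring carbon, and N8 stands between it and N3.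

What stands on the right? There are two molecules. One is dinitrogen, made of N2 and N7 alone. The other is the nitrile imine, in which a chain of N3, N8 and C9 links the two aryl groups.

Which bonds are gone, and which are new? C9-N7 and N3-N2 break, the two ring bonds that tie N2 and N7 to the other ring atoms. No pair of atoms that stands apart on the left is bonded on the right. The drawn triple bonds on the right lie between N2 and N7 and between N8 and C9, and each of these pairs consists of ring neighbours on the left.

Where are the formal charges? On the left they stand in the nitro group alone. On the right, N3 also carries a negative charge and N8 a positive one.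

By reaction energy is meant the difference between the separate, relaxed molecules of the two sides; the energies are electronic, in the gas phase; both levels are run on one set of geometries, from B3LYP-D3(BJ)/def2-SVP.

At M06-2X/def2-TZVP this step's reaction energy is 13.1 kcal/mol; at ωB97M-V/def2-TZVP it is 18.7 kcal/mol; that is a shift of +5.6 kcal/mol.

Within the class, over 274 counted steps, the same change of level shifts the reaction energy by +3.6 kcal/mol in the median, by +3.0 kcal/mol to +5.4 kcal/mol in eight of ten; this step is among those counted and lies over that span.

With a further step of this class in hand, add 3.6 kcal/mol to its reaction energy at M06-2X/def2-TZVP to estimate the one at ωB97M-V/def2-TZVP, give or take 1.8 kcal/mol, as far as that span reaches from the median; what the margin covers is the shift's spread among the counted steps, not the error of either level.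

On this step: 13.1 kcal/mol plus 3.6 kcal/mol gives 16.7 kcal/mol; the calculation at ωB97M-V/def2-TZVP has 18.7 kcal/mol; the difference, 2.0 kcal/mol, is outside the margin.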